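When this nitrone meets this terminal alkyne, which bonds change, what ring results, and how high is the barrier of the step?

In `C=C/[CH:6]=[N+:8](/C)[O-:9]`, C6 carries a vinyl group and one hydrogen and stands double-bonded to N8; N8 carries a methyl group and the formal positive charge, and O9, bonded to N8, carries the formal negative charge. In `COC[C:5]#[CH:2]`, C2 is the alkyne end with its hydrogen, and C5 is the inner alkyne carbon with a methoxymethyl group on it. The whole reaction as drawn is `C=C/[CH:6]=[N+:8](/C)[O-:9].COC[C:5]#[CH:2]>>C=C[C@@H:6]1[N:8](C)[O:9][CH:2]=[C:5]1COC`.

Reading the product against the partners, C6 is now bonded to C5, and O9 is now bonded to C2. The alkyne carbon with the methoxymethyl group therefore meets the carbon with the vinyl group, and the alkyne carbon with the hydrogen meets the oxygen. The product `C=C[C@@H:6]1[N:8](C)[O:9][CH:2]=[C:5]1COC` holds a five-membered ring that runs O9, N8, C6, C5, C2. C6 is now a stereocentre: it bears the vinyl group, one hydrogen, N8 and C5. C6-N8 drops to a single bond, and C5-C2 drops to a double bond, the one carbon-carbon double bond of the ring. The formal charges on N8 and O9 are gone in the product. The vinyl double bond and the ether group stand outside the ring and stay untouched. Two bonds form in the same step, and at the transition state C6, N8, O9, C2 and C5 form a ring of five atoms.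

No structure was relaxed in a solvent: each number there rests on single points at the gas-phase geometries and is set against the gas phase; energies are electronic, at B3LYP-D3(BJ)/def2-SVP, the barrier counted from the complex of the two partners; 0.5 kcal/mol or less counts as about the same. The calculation gives this step a barrier of 16.0 kcal/mol in the gas phase. The conductor-like model raises the barrier by 1.9 kcal/mol in acetonitrile and raises it by 1.0 kcal/mol in toluene. SMD raises the barrier by 1.8 kcal/mol in acetonitrile and raises it by 1.0 kcal/mol in toluene. Which of the two continuum models is used, the conductor-like one or SMD, moves the barrier by no more than 0.5 kcal/mol for either solvent. C6 bears the vinyl group on both sides of the arrow, and N8 bears its methyl group on both sides. The charges are IAO charges. The labelled atoms are C6, the vinyl-bearing carbon, N8 and O9 of the nitrone unit, and C2 and C5, the two alkyne carbons; at them C6-C5 and O9-C2 form, C6-N8 drops to a single bond, C5-C2 drops to a double bond, and N8-O9 is drawn single on both sides. At the transition state the labelled atoms bear 0.28 e less charge, signs aside, than at the reactant end of the path. In every 100 steps computed alike whose labelled atoms bear over 0.10 e less charge, signs aside, at the transition state, acetonitrile in the conductor-like model lowers the barrier in 31, raises it in 33 and leaves it about the same in 36: this step belongs to the 33 with the higher barrier; in SMD acetonitrile raises this step's barrier.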